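Which groups sit on the reacting atoms of `C[C@H:9]([CH:1]=[CH2:2])[CH2:7][C:6](c1ccccc1)=[CH2:8]>>C/[CH:9]=[CH:1]\[CH2:2][CH2:8][C:6](c1ccccc1)=[CH2:7]`? In the reactant C9 carries a methyl group and one hydrogen, and it is drawn as a stereocentre. C6 carries a phenyl group. C2 and C8 are methylene ends, each the outer carbon of a double bond, C2 to C1 on one side and C8 to C6 on the other. C7 is a methylene group in the chain, joined to C9 and C6.

How do the two double bonds stand to each other? Walking along the chain from C2 gives C2, C1, C9, C7, C6, C8: six carbons with a double bond at each end and the single bond between C9 and C7 in the middle.

Which bonds must change to reach the product? The two methylene ends join, so C2-C8 forms. C9-C7 breaks. C1-C9 rises to a double bond, and so does C7-C6. C2-C1 drops to a single bond, and C6-C8 does the same. One bond forms and one breaks, and the drawing is that of a Cope rearrangement.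

What has become of the groups in the product? The methyl group now stands on an alkene carbon, C9, which is no longer a stereocentre, and as drawn the methyl group and C2 stand on the same side of that double bond. The phenyl group stays on C6, which still carries a double bond, now to the methylene end C7. C2 and C8 are two neighbouring methylene groups in the chain.

What shape does the path pass through? At the saddle point the six reacting atoms form a ring, and the calculation finds that ring to be a boat.

What does it cost to reach that boat?

Each number in a solvent rests on single points at the gas-phase geometries, in electronic energy at B3LYP-D3(BJ)/def2-SVP, and is set against the gas phase; the barrier is counted from the minimum at the reactant end of the path; up to 0.5 kcal/mol counts as about the same. The calculation gives a barrier of 37.9 kcal/mol in the gas phase.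

With the conductor-like model, acetonitrile lowers the barrier by 0.2 kcal/mol; toluene lowers it by 0.1 kcal/mol: both count as about the same as in the gas phase. With SMD, acetonitrile lowers the barrier by 0.6 kcal/mol; toluene lowers it by 0.5 kcal/mol: the second counts as about the same as in the gas phase. Which of the two continuum models is used, the conductor-like one or SMD, moves the barrier by no more than 0.5 kcal/mol for either solvent.

Charges are IAO charges. The labelled atoms are the six chain carbons C1, C2, C6, C7, C8 and C9 as drawn; at them C2-C8 forms, C9-C7 breaks, C1-C9 and C7-C6 rise to double bonds, and C2-C1 and C6-C8 drop to single bonds. The labelled atoms bear about as much charge, whatever its sign, at the transition state as at the reactant end of the path. In every 100 steps computed alike whose labelled atoms bear about as much charge, signs aside, at the transition state, acetonitrile in the conductor-like model lowers the barrier in 48, raises it in 17 and leaves it about the same in 35: this step belongs to the 35 with about the same barrier; in SMD acetonitrile lowers this step's barrier. On the same geometries the more reliable ωB97M-V/def2-TZVP gives this step a gas-phase barrier of 45.1 kcal/mol.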